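In `CC(C)[C:3]1=[C:4](C(F)(F)F)[CH2:9][S:1](=O)(=O)[CH2:5]1>>CC(C)[C:3]([C:4](C(F)(F)F)=[CH2:9])=[CH2:5].O=[S:1]=O`, C9-S1 and C5-S1 break, C9-C4 and C3-C5 rise to double bonds, and C4-C3 drops to a single bond. As drawn, from left to right, this step is a cheletropic loss of sulfur dioxide from a 3-sulfolene to a diene.

What is the starting molecule? It is `CC(C)[C:3]1=[C:4](C(F)(F)F)[CH2:9][S:1](=O)(=O)[CH2:5]1`, a five-membered ring that runs through S1, C5, C3, C4 and C9 and back to S1. The sulfur atom S1 bears two oxygens, each doubly bonded to it, and its two ring bonds go to the methylene carbons C5 and C9. The ring has one carbon-carbon double bond, between C3 and C4.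

What sits at the reacting atoms? C3 bears an isopropyl group and C4 bears a trifluoromethyl group. C5 is bonded to the carbon with the isopropyl group, and C9 to the carbon with the trifluoromethyl group. The two bonds to S1 therefore stand in different surroundings as drawn, and the two ends of the ring double bond carry different groups.

Does any pair of atoms become bonded that was not bonded in the reactant? None does. The step makes no new connection between atoms: two connections are lost, and the remaining changes are changes of bond order along the carbon chain.

What comes out? The two bonds to S1 are gone, and the sulfur atom departs with both of its oxygens as `O=S=O`. The other product is the open-chain diene `[CH2:5]=[C:3]([C:4](=[CH2:9])C(F)(F)F)C(C)C`, whose two new double bonds end in methylene groups at C5 and C9.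

Barriers from the reactant at its lowest located minimum, in electronic energy, in the gas phase, on geometries optimised at B3LYP-D3(BJ)/def2-SVP.

Between B3LYP-D3(BJ)/def2-SVP and B3LYP-D3(BJ)/def2-TZVP this step's barrier moves by +6.4 kcal/mol: from 20.7 kcal/mol to 27.1 kcal/mol. For that change the class's median is +5.2 kcal/mol over 477 steps computed alike; eight of ten lie between +3.7 kcal/mol and +6.3 kcal/mol; this step lies over the upper end of that span. A next step of this class computed alike: its barrier at B3LYP-D3(BJ)/def2-SVP plus the class's median, give or take 1.5 kcal/mol, is what to expect at B3LYP-D3(BJ)/def2-TZVP: it held in eight of ten or more of these steps. Held against this step: the sum, 25.9 kcal/mol, lies 1.2 kcal/mol from the barrier at B3LYP-D3(BJ)/def2-TZVP, 27.1 kcal/mol: inside the allowance. This step's barrier is better taken from ωB97M-V/def2-TZVP, which on the same geometries gives 35.4 kcal/mol.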